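Two methyl groups sit on the nitrogen chain of the left-hand reactant in `C/[N:8]=[N+:7](\C)[N-:1]C(=O)C(F)(F)F.C/[CH:2]=[CH:4]/CC#N>>C[N:8]1[N:7](C)[N:1](C(=O)C(F)(F)F)[C@@H:2](C)[C@@H:4]1CC#N`: one on N8, one on N7, while N1 carries the carbonyl group that ends in a trifluoromethyl group. N7 stands between N8 and N1. On the alkene, C2 bears a methyl group, and C4 bears a methylene group that leads on to the cyano group. As drawn, from left to right, this step is a 1,3-dipolar cycloaddition of an azimine to an alkene.

Which atoms of the alkene go to which end of the nitrogen chain? The product shows N8 bonded to C4 and N1 bonded to C2, so two bonds form, N8-C4 and N1-C2. The ring in the product has five atoms. Its members, going round, are N8, N7, N1, C2 and C4. N8 and N7 keep their methyl groups, N1 keeps its carbonyl group, C2 keeps its methyl group, and C4 keeps the side chain with the cyano group.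

Energies are given in electronic energy at B3LYP-D3(BJ)/def2-SVP in the gas phase, unless something else is named, and a barrier is counted from the complex of the two partners. This step's numbers are for its exo transition state. Charges are IAO charges and bond orders are Wiberg bond orders in the IAO basis. Of the drawn double bonds, N8-N7 drops to a single bond, and C4-C2 drops to a single bond. The atoms to watch along the path are N8 and C4 on one side of the ring, N1 and C2 on the other. In the calculation, at 3% of the stretch of the path in which the bonds change the electronic energy at B3LYP-D3(BJ)/def2-SVP in the gas phase is 9.9 kcal/mol above the complex of the two partners, with N8-C4 at 2.68 Å (bond order 0.06), N1-C2 at 2.54 Å (0.06).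

Where on the path does the transition state lie? The transition state comes at 56% of the stretch of the path in which the bonds change.

How far have N8-C4 and N1-C2 come at that saddle point? At 56% of the stretch of the path in which the bonds change the electronic energy at B3LYP-D3(BJ)/def2-SVP in the gas phase is 22.0 kcal/mol above the complex of the two partners, with N8-C4 at 2.06 Å (bond order 0.46), N1-C2 at 2.07 Å (0.40). Seen across all the changing bonds, judged by how far the bond changes have come, the transition state is central.

How high does the transition state stand? The calculation has a barrier of 22.0 kcal/mol in electronic energy above the complex of the two partners at B3LYP-D3(BJ)/def2-SVP in the gas phase. Beside it stands a barrier of 27.7 kcal/mol in electronic energy above the complex of the two partners at ωB97M-V/def2-TZVP//B3LYP-D3(BJ)/def2-SVP in the gas phase.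

Do N8-C4 and N1-C2 change together or one after the other? Along the path N8-C4 and N1-C2 change together. On the same stretch, N8-C4 reaches half of its change at 60% of the stretch of the path in which the bonds change, and N1-C2 reaches half of its change at 62% of that stretch. The path runs in one stage.

Further on, the atoms to read are again N8 and C4, then N1 and C2. Here, at 99% of the stretch of the path in which the bonds change the electronic energy at B3LYP-D3(BJ)/def2-SVP in the gas phase is 10.1 kcal/mol below the complex of the two partners, with N8-C4 at 1.51 Å (bond order 0.98), N1-C2 at 1.62 Å (0.87).

The point at 99% of that stretch is not the path's end: its energy stands 9.8 kcal/mol above the minimum at the product end of the path. For the step, the calculation finds a -19.9 kcal/mol reaction energy in electronic energy between the minima at the two ends of the path at B3LYP-D3(BJ)/def2-SVP in the gas phase.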